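In `COC(=O)c1ccc([C@@H:9]2[CH:3]=[CH:7][CH2:1][S@@:5](=O)[O:2]2)cc1>>COC(=O)c1ccc(/[CH:9]=[CH:3]\[CH:7]=[CH2:1])cc1.O=[S:5]=[O:2]`, C9 carries one hydrogen and a benzene ring whose para position, counted from C9, bears a methyl ester group. C9 is also bonded to O2 and to the alkene carbon C3. C3 and C7 each carry one hydrogen and share the double bond of the ring. C1 is a methylene carbon that stands between C7 and S5. Besides its ring bonds to C1 and O2, S5 bears one unlabelled oxygen through a double bond. The drawn reactant fixes the configuration at C9 and at S5. Its ring has six members: the carbons C9, C3, C7 and C1, then S5 and O2. As drawn, from left to right, this step is a retro-hetero-Diels-Alder loss of sulfur dioxide from a sultine to a diene. The ring of the reactant opens at two places: C1-S5 breaks and C9-O2 breaks. These are the two bonds that tie the sulfur unit to the carbon chain, so S5 and O2 leave that chain as a separate molecule. S5 keeps its unlabelled oxygen, and O2-S5 rises to a double bond, so the departing molecule has two sulfur-oxygen double bonds. In the chain of four carbons left behind, C1-C7 rises to a double bond, C3-C9 rises to a double bond, and C7-C3 drops to a single bond. The hydrogens stay where they are: C1 keeps two, and C3, C7 and C9 keep one each. The drawn diene therefore has C1 as a methylene end and C9 as the end that carries the benzene ring, with the ester group in its para position on that ring in the product as in the reactant. It is drawn cis at C3-C9, with the benzene ring and C7 on the same side of that double bond. At the transition state the six reacting atoms C1, O2, C3, S5, C7 and C9 form a ring, and the shape is endo. The question for this step is how far C1-S5 and C9-O2 have come at the saddle point of the path that joins the reactant to its two products. Energies are electronic, at B3LYP-D3(BJ)/def2-SVP in the gas phase, counted from the minimum at the reactant end of the path; how far a bond has come means the share made of its change in Wiberg bond order between the path's two ends. 20.2 kcal/mol up to the saddle point, +7.9 kcal/mol from end to end of the path. The saddle point has C1-S5 at 2.23 Å (bond order 0.44) and C9-O2 at 2.01 Å (bond order 0.36). The 63 steps of its class, computed alike, have a median of 56% for how far the two breaking bonds have come at the saddle point, and eight of ten lie between 52% and 57%; here it is 56% on the mean: this step lies at that median. These steps split at their median reaction energy, +7.4 kcal/mol: the less uphill half has its saddle points at a median of 54%, the other half at 56%: in this class the bonds have come less far at the saddle points of the less uphill steps; this step is of the more uphill half. Beside two other classes computed alike, from the most downhill on, each with its median reaction energy and the median of how far the bonds have come at its saddle points: a 1,2-shift of hydrogen in a singlet carbene, 74 steps: -53.6 kcal/mol, 48%; a Wolff rearrangement, 96 steps: -23.2 kcal/mol, 40%; this step's class, 63 steps: +7.4 kcal/mol, 56%. Eight of ten or more of the steps of this step's class keep within 4 points of its median; allow for as much on a next step of the class; less far the less uphill that next step is. At the more reliable ωB97M-V/def2-TZVP the median reaction energy for the Wolff rearrangement would be about -33 kcal/mol in place of -23.2 kcal/mol.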